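`CC(=O)[C:8]1=[CH:4][CH2:6]N(C)[CH2:5]1`

The bond H6-C6 breaks in the reaction `CC(=O)[C:8]1=[CH:4][CH2:6]N(C)[CH2:5]1>>CC(=O)[c:8]1[cH:4][cH:6]n(C)[cH:5]1.[H][H]`. The bond C5-H5 breaks as well. The bond H6-H5 forms. As drawn, from left to right, this step is a loss of dihydrogen from a five-membered ring (a 1,4-elimination across the ring). The reactant is a neutral ring of four carbon atoms and one nitrogen atom. Going round the ring, the atoms run C8, C4, C6, the nitrogen, C5, and back to C8. The one double bond of the ring lies between C4 and C8. C4 carries one hydrogen. C8 carries an acetyl group and no hydrogen, so this carbon has no bond to hydrogen to give up. The nitrogen carries a methyl group, and its two ring neighbours are C5 and C6. Each of these two carbons is a ring methylene: C6 bears H6 and a second, unnamed hydrogen, and C5 bears H5 and a second, unnamed hydrogen. The two reacting hydrogens therefore stand on the two carbons bonded to the nitrogen, and neither stands on a carbon of the double bond. C6 and C5 are the ends of the four-carbon chain C6, C4, C8, C5, and the double bond occupies the middle of that chain. Loss of H6 and H5 leaves C6 and C5 with one hydrogen each, and the bonding along the chain is rearranged in the same step: C6-C4 rises to a double bond, C8-C5 rises to a double bond, and C4-C8 drops to a single bond. No bond of the acetyl group or of the methyl group on nitrogen stands among those that change. New in the products are a pyrrole ring with two carbon-carbon double bonds, in which every ring carbon but C8 bears one hydrogen, and a molecule of dihydrogen made of H6 and H5. Counted from the reactant at its lowest located minimum; in this class one molecule passes through the saddle point; all at B3LYP-D3(BJ)/def2-SVP, geometries and harmonic frequencies too, as an ideal gas at 298.15 K and 1 atm. From electronic to Gibbs free energy a barrier adds three changes: zero-point energy, thermal enthalpy, and entropy times minus the temperature. The barrier goes from 44.8 kcal/mol in electronic energy to 40.8 kcal/mol in free energy: by -4.0 kcal/mol. Four in five of 159 counted reactions of the class show a correction from -4.8 kcal/mol to -3.7 kcal/mol, median -4.1 kcal/mol; here it lies inside that range. What to try on a further reaction of the class: take off 4.1 kcal/mol, allow a margin of 0.7 kcal/mol; at least four cases in five stayed inside that. What the median correction gives here, 40.7 kcal/mol, misses the computed 40.8 kcal/mol by 0.1 kcal/mol: inside the margin.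

How often such an estimate holds was counted on some computed cases of the class; for further cases it may hold less often.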